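The bonds that have to be made and broken carry their atom labels in the reaction as drawn: `CS[C:9](=[S:2])[O:7][C@@:3]1(C(C)=O)CCCC[CH2:6]1>>CS[C:9]([SH:2])=[O:7].CC(=O)[C:3]1=[CH:6]CCCC1`. As drawn, from left to right, this step is a Chugaev elimination. H6-S2 forms, and H6-C6 and C3-O7 break: one new bond and two lost. Three other bonds change their order. C6-C3 rises to a double bond, O7-C9 rises to a double bond, and C9-S2 drops to a single bond.

The reactant, `CS[C:9](=[S:2])[O:7][C:3]1(C(C)=O)CCCC[CH2:6]1`, is a xanthate ester of a tertiary alcohol. Its thiocarbonyl carbon C9 bears three atoms: S2, doubly bonded; O7, singly bonded; and the sulfur of a methylthio group. O7 links this unit to C3, a carbon of a six-membered carbocycle. C3 carries no hydrogen: its four bonds go to O7, to the carbonyl carbon of an acetyl group, to C6, and to a ring methylene on its other side. The acetyl group thus stands directly on the carbon that gives up O7, and one atom away from the carbon that gives up H6. C6 is a ring methylene, and H6 is one of its two hydrogens. S2 lies four bonds from C6 along the chain through C3, O7 and C9.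

Two molecules leave the step. The first, `CS[C:9](=[O:7])[SH:2]`, keeps the methylthio group on C9, which now has O7 as its doubly bonded oxygen and S2 as a thiol sulfur carrying the former H6. The second, `CC(=O)[C:3]1=[CH:6]CCCC1`, is a cyclohexene: the six-membered ring stays intact, the acetyl group stays on C3, and C3 is joined to C6 by the ring double bond. C6 keeps its remaining hydrogen.

At the saddle point, the reacting atoms H6, S2, C9, O7, C3 and C6 form a ring of six atoms, with the acetyl carbonyl group s-cis to the forming C6-C3 double bond. The drawn structures give the two ends of the step; the distances and bond orders between those ends come from the path the calculation followed from the saddle point down to both ends. How far have the forming and breaking bonds come at the saddle point, and where does this step stand among others of its class?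

A bond's progress is the share made of its change in Wiberg bond order from end to end of the path; the energies, electronic, in the gas phase, at B3LYP-D3(BJ)/def2-SVP, count from the minimum at the reactant end of the path. 21.6 kcal/mol up to the saddle point, -9.7 kcal/mol from end to end of the path. At the saddle point H6-S2 measures 1.94 Å (bond order 0.22), H6-C6 measures 1.19 Å (bond order 0.67) and C3-O7 measures 2.15 Å (bond order 0.25). 40%: so far, on the mean, the three forming and breaking bonds have come at the saddle point; over 61 steps of the class, computed alike, the median is 45%, and the middle eight tenths run from 40% to 51%: this step lies at the lower edge of that span, within a point of its end. Cut in two at their median reaction energy, +3.3 kcal/mol, these steps part so: the half with the lower reaction energies has its saddle points at a median of 42%, the other half at 48%: in this class the bonds have come less far at the saddle points of the steps with the lower reaction energies; this step is of the half with the lower reaction energies. Its class beside two others computed alike, in the order of their median reaction energies; each gives that median and the median of how far the bonds have come at the saddle points: a diimide reduction of an alkene, 229 steps: -71.4 kcal/mol, 21%; a [4+2] cycloaddition of an alpha-oxoketene with a carbonyl compound to a 1,3-dioxin-4-one, 91 steps: -23.1 kcal/mol, 24%; this step's class, 61 steps: +3.3 kcal/mol, 45%. A next step of this step's class has 6 points to allow for around the class's median: eight of ten or more of its steps keep within that; less far the lower that next step's reaction energy. With the geometries unchanged, a better level, ωB97M-V/def2-TZVP, gives this step a barrier of 29.7 kcal/mol.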